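The step as drawn is `Fc1cccc([C:9](=[CH:6]/[CH:11]=[CH2:3])/[CH:10]=[CH:8]\[CH3:7])c1>>Fc1cccc([C:9](/[CH:6]=[CH:11]\[CH3:3])=[CH:10]/[CH:8]=[CH2:7])c1`. On the left, C7 is a methyl end that carries the hydrogen H7, and C3 is a methylene end at the other end of the chain. C8 stands next to C7 and C11 stands next to C3, and each of these two carries a single hydrogen and no other group. The one substituent on the chain is a benzene ring bearing a fluorine, and it sits on C9, between C10 and C6. Reading across the arrow, H7-C7 breaks and H7-C3 forms. C7-C8 rises to a double bond, C10-C9 rises to a double bond and C6-C11 rises to a double bond. C8-C10 drops to a single bond, C9-C6 drops to a single bond and C11-C3 drops to a single bond.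

As drawn, from left to right, this step is a [1,7]-sigmatropic hydrogen shift.

The saddle point and the minima on both sides were optimised at B3LYP-D3(BJ)/def2-SVP in the gas phase, and every other level here is a single point on those geometries. How high is the barrier for carrying H7 from C7 to C3, and how far does that number differ from level to level? What energy separates the two sides? The level is B3LYP-D3(BJ)/def2-SVP in the gas phase and the energies are given in electronic energy, unless something else is named; a barrier is counted from the reactant at its lowest located minimum.

The geometry's own level has a 20.8 kcal/mol barrier in electronic energy above the reactant at its lowest located minimum at B3LYP-D3(BJ)/def2-SVP in the gas phase. The first single point puts the step at a 22.9 kcal/mol barrier in electronic energy above the reactant at its lowest located minimum at B3LYP/6-31G(d)//B3LYP-D3(BJ)/def2-SVP in the gas phase. The second has a 22.0 kcal/mol barrier in electronic energy above the reactant at its lowest located minimum at B3LYP-D3(BJ)/6-31G(d)//B3LYP-D3(BJ)/def2-SVP in the gas phase, and the third shows a 22.8 kcal/mol barrier in electronic energy above the reactant at its lowest located minimum at B3LYP-D3(BJ)/def2-TZVP//B3LYP-D3(BJ)/def2-SVP in the gas phase. The fourth single point comes with a 19.1 kcal/mol barrier in electronic energy above the reactant at its lowest located minimum at PBE0-D3(BJ)/def2-SVP//B3LYP-D3(BJ)/def2-SVP in the gas phase. The fifth brings a 25.1 kcal/mol barrier in electronic energy above the reactant at its lowest located minimum at ωB97X-D/6-311+G(d,p)//B3LYP-D3(BJ)/def2-SVP in the gas phase.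

Now the two sides of the arrow. Stripped of their labels, left and right are drawn as the same compound. The calculation has a reaction energy in electronic energy between the separate, relaxed molecules of the two sides at B3LYP-D3(BJ)/def2-SVP in the gas phase that comes to 0.0 kcal/mol. A single point brings a reaction energy in electronic energy between the separate, relaxed molecules of the two sides at B3LYP-D3(BJ)/def2-TZVP//B3LYP-D3(BJ)/def2-SVP in the gas phase that comes to 0.0 kcal/mol, and another shows a reaction energy in electronic energy between the separate, relaxed molecules of the two sides at ωB97X-D/6-311+G(d,p)//B3LYP-D3(BJ)/def2-SVP in the gas phase that comes to 0.0 kcal/mol.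

Now each barrier against the geometry's own level, in the same order. For the first single point, going from B3LYP-D3(BJ)/def2-SVP to B3LYP/6-31G(d)//B3LYP-D3(BJ)/def2-SVP, in electronic energy in the gas phase, raises the barrier, counted from the reactant at its lowest located minimum, by 2.1 kcal/mol. For the second, going from B3LYP-D3(BJ)/def2-SVP to B3LYP-D3(BJ)/6-31G(d)//B3LYP-D3(BJ)/def2-SVP, in electronic energy in the gas phase, raises the barrier, counted from the reactant at its lowest located minimum, by 1.2 kcal/mol. For the third, going from B3LYP-D3(BJ)/def2-SVP to B3LYP-D3(BJ)/def2-TZVP//B3LYP-D3(BJ)/def2-SVP, in electronic energy in the gas phase, raises the barrier, counted from the reactant at its lowest located minimum, by 2.0 kcal/mol. For the fourth, going from B3LYP-D3(BJ)/def2-SVP to PBE0-D3(BJ)/def2-SVP//B3LYP-D3(BJ)/def2-SVP, in electronic energy in the gas phase, lowers the barrier, counted from the reactant at its lowest located minimum, by 1.7 kcal/mol. And for the fifth, going from B3LYP-D3(BJ)/def2-SVP to ωB97X-D/6-311+G(d,p)//B3LYP-D3(BJ)/def2-SVP, in electronic energy in the gas phase, raises the barrier, counted from the reactant at its lowest located minimum, by 4.2 kcal/mol.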